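Drawn with its labels, the step is `CC[C:7]#[N+:6][CH2-:9].CCC[C:4](C)=[CH2:2]>>CCC[C@:4]1(C)[CH2:9][N:6]=[C:7](CC)[CH2:2]1`. On the left, C7 carries an ethyl group and is triply bonded to N6. N6 bears the methylene end C9, which holds the formal negative charge. In the alkene, C2 is a bare methylene end, while C4 carries a methyl group and a propyl group. Two bonds form, C7-C2 and C9-C4, and C2-C4 drops to a single bond. The product has a ring of five atoms, with N6 doubly bonded to C7 and a quaternary carbon at C4.

As drawn, from left to right, this step is a 1,3-dipolar cycloaddition of a nitrile ylide to an alkene.

The forecaster reasoned that the linear dipole would carry a high energy and bend easily toward the geometry of bonding. It expected this to carry the step even with an alkene bearing only alkyl groups. It expected the quaternary centre at C4 to add to the barrier. The forecaster reasoned that the reaction energy would be set by turning the dipole and the pi bond into stronger bonds. It expected the same centre to temper the energy released.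

For the energies that come next, unless something else is named, barriers are counted from the separated molecules and given in electronic energy, in the gas phase, at ωB97M-V/def2-TZVP//B3LYP-D3(BJ)/def2-SVP. The climb to the saddle point comes out as a barrier of 9.5 kcal/mol at ωB97M-V/def2-TZVP//B3LYP-D3(BJ)/def2-SVP in the gas phase, in electronic energy, above the separated molecules. The blind forecast of 12.0 kcal/mol for the barrier in electronic energy above the separated molecules at ωB97M-V/def2-TZVP//B3LYP-D3(BJ)/def2-SVP in the gas phase proved 2.5 kcal/mol too high.

Moving to the next kind of energy yields a barrier of 10.4 kcal/mol at ωB97M-V/def2-TZVP//B3LYP-D3(BJ)/def2-SVP in the gas phase, in electronic energy with zero-point energy, above the separated molecules. At B3LYP-D3(BJ)/def2-SVP in the gas phase, electronic energy with zero-point energy in place of electronic energy moves the barrier, counted from the separated molecules, by 0.9 kcal/mol: the two values count as about the same. Enthalpy comes next, with a barrier of 10.0 kcal/mol at ωB97M-V/def2-TZVP//B3LYP-D3(BJ)/def2-SVP in the gas phase, in enthalpy, above the separated molecules. Then the calculation arrives at a barrier of 22.5 kcal/mol at ωB97M-V/def2-TZVP//B3LYP-D3(BJ)/def2-SVP in the gas phase, in free energy (harmonic, 1 atm), above the separated molecules. At B3LYP-D3(BJ)/def2-SVP in the gas phase, free energy (harmonic, 1 atm) in place of electronic energy raises the barrier, counted from the separated molecules, by 13.0 kcal/mol.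

The treatment of low modes after Grimme gives each vibration an entropy between that of a harmonic oscillator and that of a free rotor, closer to the rotor the softer the vibration, while zero-point energy and enthalpy stay harmonic. This treatment gives a barrier of 23.3 kcal/mol at ωB97M-V/def2-TZVP//B3LYP-D3(BJ)/def2-SVP in the gas phase, in free energy (low modes after Grimme, 1 atm), above the separated molecules. The change of standard state brings a barrier of 20.6 kcal/mol at ωB97M-V/def2-TZVP//B3LYP-D3(BJ)/def2-SVP in the gas phase, in free energy (harmonic, 1 M), above the separated molecules. Its low-mode counterpart is a barrier of 21.4 kcal/mol at ωB97M-V/def2-TZVP//B3LYP-D3(BJ)/def2-SVP in the gas phase, in free energy (low modes after Grimme, 1 M), above the separated molecules.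

The second starting point is the complex of the two partners. Here the calculation finds a barrier of 12.9 kcal/mol at ωB97M-V/def2-TZVP//B3LYP-D3(BJ)/def2-SVP in the gas phase, in electronic energy, above the complex of the two partners. The free-energy counterpart is a barrier of 16.9 kcal/mol at ωB97M-V/def2-TZVP//B3LYP-D3(BJ)/def2-SVP in the gas phase, in free energy (harmonic, 1 M), above the complex of the two partners. The low-mode count is a barrier of 15.1 kcal/mol at ωB97M-V/def2-TZVP//B3LYP-D3(BJ)/def2-SVP in the gas phase, in free energy (low modes after Grimme, 1 M), above the complex of the two partners.

The path leads to the ring. The double-zeta count gives a -65.4 kcal/mol reaction energy at B3LYP-D3(BJ)/def2-SVP in the gas phase, in electronic energy, between the minima at the two ends of the path. The triple-zeta count gives a -73.4 kcal/mol reaction energy at ωB97M-V/def2-TZVP//B3LYP-D3(BJ)/def2-SVP in the gas phase, in electronic energy, between the minima at the two ends of the path. The final figure is a -76.9 kcal/mol reaction energy at ωB97M-V/def2-TZVP//B3LYP-D3(BJ)/def2-SVP in the gas phase, in electronic energy, between the separate, relaxed molecules of the two sides. The blind forecast of -60.0 kcal/mol for the reaction energy in electronic energy between the separate, relaxed molecules of the two sides at ωB97M-V/def2-TZVP//B3LYP-D3(BJ)/def2-SVP in the gas phase proved 16.9 kcal/mol too high.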